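Take the bonds that have to change in `N#CC[C:10]#[N+:3][CH-:7][C:1]1=[C:9]([CH3:8])CCCC1>>N#CC/[CH:10]=[N:3]/[CH:7]=[C:1]1/CCCC[C:9]1=[CH2:8]`: H8-C8 breaks and H8-C10 forms. As drawn, from left to right, this step is a [1,6] shift of hydrogen from a methyl group, cis to the dipole on the far carbon of the vinyl group, to the nitrile carbon of a C-vinyl nitrile ylide, giving a 2-azatriene.

Let us read the drawing together, and put your finger on H8 in the left-hand structure. It is one of the three hydrogens of the methyl carbon C8, and C8 is attached to C9. You see C9 drawn with a double bond to C1, and C1 carries C7. The reactant has a ring of six carbon atoms. C7 bears the formal negative charge and is joined to N3, which bears the formal positive charge. N3 is tied by a triple bond to C10, and C10 carries a methylene with a cyano group. Trace the chain from C8 through C9, C1, C7 and N3 to C10, and you have the skeleton linking the carbon that gives up H8 to the carbon that takes it.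

Now look at the right-hand structure. The former H8 stands on C10, and C10 now has a double bond to N3. C8-C9 rises to a double bond, C9-C1 drops to a single bond, and C1-C7 rises to a double bond. Both formal charges are gone.

You need two conventions for the walk along the path. For the energies, unless the sentence names something else, read every energy as electronic energy at B3LYP-D3(BJ)/def2-SVP in the gas phase and every barrier as measured from the minimum at the reactant end of the path. For the bonds, by bond order is meant the Wiberg bond order in the IAO basis. The path has a single stage.

Take H8 on the way up: what do H8-C10 and H8-C8 measure at a point on the climb? Once 27% of the stretch of the path in which the bonds change lies behind, the electronic energy at B3LYP-D3(BJ)/def2-SVP in the gas phase has come to 8.8 kcal/mol above the minimum at the reactant end of the path; H8-C10 measures 1.83 Å (bond order 0.11), H8-C8 measures 1.13 Å (0.84).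

Where does the transition state lie? The transition state is reached at 59% of the stretch of the path in which the bonds change.

And how far have the two bonds changed there? At the transition state the two forming and breaking bonds stand, on average, at 45% of their change in bond order; under 40% counts as early and over 60% as late, so it is central; the per cent of the stretch measures something else, the place on the way.

How high is that transition state? The climb comes out as a 13.0 kcal/mol barrier above the minimum at the reactant end of the path, in electronic energy at B3LYP-D3(BJ)/def2-SVP in the gas phase, and as a 17.7 kcal/mol barrier above the minimum at the reactant end of the path, in electronic energy at ωB97M-V/def2-TZVP//B3LYP-D3(BJ)/def2-SVP in the gas phase.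

Now cross the transition state and look at H8 again: what do H8-C10 and H8-C8 measure on the far side? Once 76% of the stretch of the path in which the bonds change lies behind, the electronic energy at B3LYP-D3(BJ)/def2-SVP in the gas phase has come to 6.6 kcal/mol above the minimum at the reactant end of the path; H8-C10 measures 1.14 Å (bond order 0.76), H8-C8 measures 1.66 Å (0.16).

At 76% of that stretch the path is not yet at its end: the energy there lies 19.1 kcal/mol above the minimum at the product end of the path. The calculation gives a reaction energy of -12.5 kcal/mol between the minima at the two ends of the path, in electronic energy at B3LYP-D3(BJ)/def2-SVP in the gas phase.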